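`C1C[C:5]([CH:3]=[CH2:4])=[CH:6]C1.O=C[CH:8]=[CH2:9]`

The diene stays the same in both reactions: `C1C[C:5]([CH:3]=[CH2:4])=[CH:6]C1`, with its double bonds C4-C3 and C5-C6. The bonds that change stay the same too. C4-C8 and C6-C9 form, and a new six-membered ring closes. C3-C5 rises to a double bond, while C4-C3, C5-C6 and C8-C9 each drop to a single bond.

One thing differs: the group on C8. The partner is `[CH2:9]=[CH:8]C=O` in the formyl member and `[CH2:9]=[CH:8][N+](=O)[O-]` in the nitro member. C9 is the methylene end in both. C8 gains a bond in this step, and the group sits directly on that reacting atom.

What does this one swap do? I have four questions. How high is each barrier? How far has each new bond come at the transition state? How evenly do the two bonds change? Where does the step end?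

I start with the barrier. Unless something else is named, an energy here is an electronic energy at ωB97M-V/def2-TZVP on geometries from B3LYP-D3(BJ)/def2-SVP in the gas phase, and a barrier is counted from the separated molecules. In the calculation, going from the formyl member to the nitro member lowers the barrier in electronic energy above the separated molecules at ωB97M-V/def2-TZVP//B3LYP-D3(BJ)/def2-SVP in the gas phase by 1.8 kcal/mol, from 14.5 kcal/mol to 12.7 kcal/mol.

Now I look at the transition states. Each member has an endo transition state, with the reacting atoms in a ring of six atoms. To follow the bonds, I need one convention: bond orders are Wiberg bond orders in the IAO basis, at B3LYP-D3(BJ)/def2-SVP. Where on the path do these structures sit? The transition state is early in both members.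

I take C4-C8 next, as it ends on the atom carrying the changed group. Then I take C6-C9, out at the methylene end. How far has each bond come in the two members? The two members are about the same in the mean share of their change in bond order that the two forming bonds have made, the share of its change in bond order that C4-C8 has made and the share of its change in bond order that C6-C9 has made, all at the transition state.

Now I look inside each member. Which of its two bonds is further along? At the transition state of the formyl member, C4-C8 is less advanced than C6-C9. The nitro partner gets the same question. At the transition state of the nitro member, C4-C8 is less advanced than C6-C9.

How evenly do the two bonds change? As computed, the synchronicity at the transition state of the formyl member, 0.63, is smaller than that at the transition state of the nitro member, 0.73.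

Next comes the end of the step. The products are `O=C[C@H:8]1[CH2:4][CH:3]=[C:5]2CCC[C@H:6]2[CH2:9]1` and `O=[N+]([O-])[C@@H:8]1[CH2:4][CH:3]=[C:5]2CCC[C@@H:6]2[CH2:9]1`, each with the new ring and the double bond C3-C5. For these two products, the calculation has it that the reaction energy in electronic energy between the separate, relaxed molecules of the two sides at ωB97M-V/def2-TZVP//B3LYP-D3(BJ)/def2-SVP in the gas phase for the formyl member, -43.6 kcal/mol, is higher than that for the nitro member, -49.5 kcal/mol.

I go back to the barrier once more. Here, the barrier in electronic energy above the separated molecules at B3LYP-D3(BJ)/def2-SVP in the gas phase for the formyl member, 7.5 kcal/mol, is higher than that for the nitro member, 5.6 kcal/mol.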